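Start with the groups on the reacting atoms, and keep this drawing in front of you: `C[N:1]=[N+:5]=[N-:4].COC(C[C:3]#[CH:2])OC>>COC(C[c:3]1[n:1](C)[n:5][n:4][cH:2]1)OC`. N1 carries a methyl group. N5 sits between N1 and N4, with a formal plus charge on N5 and a formal minus charge on N4. On the other molecule, C2 carries a hydrogen, while C3 carries a methylene group leading to a carbon with two methoxy groups.

As drawn, from left to right, this step is a 1,3-dipolar cycloaddition of an azide to an alkyne.

Partner A is `C[N:1]=[N+:5]=[N-:4]`, which bears N1, N4 and N5, and partner B is `[CH:2]#[C:3]CC(OC)OC`, which bears C2 and C3.

What has to happen? Two new bonds form, N1-C3 and N4-C2. The product ring has five atoms, and you can see that N1 and C3, the two atoms with substituents, end up bonded to each other.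

What would you forecast from the drawing alone? The forecaster reasoned that neither partner was activated, so it expected large frontier-orbital gaps. It thought that bringing two molecules into a tight cyclic arrangement would add a cost in entropy. The forecaster concluded that these two points should set the height of the free-energy barrier. On the geometry, the forecaster mistook N4 for the more nucleophilic end of partner A, which in an azide is the substituted nitrogen, N1. It judged C2 the more electrophilic end of the triple bond. On that reasoning, the pairing of N4 with C2 should be the more developed one, and N1-C3 should be the longer bond. The forecaster concluded that N4-C2 would be further along at the transition state.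

Now go to the saddle point itself. The path runs in one stage. The optimised structure has lengths of 2.24 Å for N1-C3 and 2.12 Å for N4-C2 at the transition state. The forecast of 2.30 Å for N1-C3 proved 0.06 Å too long, which counts as a hit. On the terminal side of the triple bond, the forecast of 2.17 Å for N4-C2 proved 0.05 Å too long, which counts as a hit. The finished ring has N1-C3 at 1.36 Å at the product end of the path and N4-C2 at 1.36 Å.

How far has each bond come? Bond orders answer that, and here charges are IAO charges and bond orders are Wiberg bond orders in the IAO basis, at B3LYP-D3(BJ)/def2-SVP. N1-C3 has covered 20% of the way to its product bond order at the transition state, and N4-C2 has covered 24% of the way to its product bond order. Which bond is further along? The blind forecast that N4-C2 would be further along than N1-C3 at the transition state stays open: the calculation does not settle it. Where, then, does the saddle point lie between reactants and product? On average the two forming bonds stand at 22% of their change in bond order at the transition state, and this is an early transition state.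

What of the bonds inside each partner? Inside partner A the saddle point has N1-N5 with a bond order of 1.46 at the transition state and N5-N4 with a bond order of 2.09, and inside partner B it has C3-C2 with a bond order of 2.53.

Which partner gives electrons? Partner B has given up 0.04 e of charge at the transition state, and partner A has taken up 0.04 e of charge at the transition state.

Now you are ready for the energies. Unless something else is named, an energy here is a free energy (harmonic, 1 M) at ωB97M-V/def2-TZVP on geometries from B3LYP-D3(BJ)/def2-SVP in the gas phase and a barrier is counted from the separated molecules. What does it cost to bend each partner into shape? The electronic distortion energy of partner A at B3LYP-D3(BJ)/def2-SVP in the gas phase, 19.4 kcal/mol, is larger than that of partner B, 8.1 kcal/mol. Then comes the attraction between the bent partners, and the 19.4 kcal/mol of electronic energy to distort partner A, the 8.1 kcal/mol of electronic energy to distort partner B and the electronic interaction energy of -14.3 kcal/mol between them add up to the barrier of 13.2 kcal/mol in electronic energy above the separated molecules at B3LYP-D3(BJ)/def2-SVP in the gas phase.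

How high is the free-energy barrier? The calculation puts it at a 30.1 kcal/mol barrier above the separated molecules, in free energy (harmonic, 1 M) at ωB97M-V/def2-TZVP//B3LYP-D3(BJ)/def2-SVP in the gas phase. The blind forecast of 29.0 kcal/mol for the barrier in free energy (harmonic, 1 M) above the separated molecules at ωB97M-V/def2-TZVP//B3LYP-D3(BJ)/def2-SVP in the gas phase proved 1.1 kcal/mol too low, which counts as a hit.

And where does the step end? The computed step closes with a -60.0 kcal/mol reaction energy between the separate, relaxed molecules of the two sides, in free energy (harmonic, 1 M) at ωB97M-V/def2-TZVP//B3LYP-D3(BJ)/def2-SVP in the gas phase.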